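The forecaster thought at once that this should be a syn elimination of an amine oxide. Here is what you have in front of you: `CC(=O)N(C)[C@H:8](C)[CH2:2][N+:4](C)(C)[O-:6]` gives the alkene `[CH2:2]=[C:8](C)N(C)C(C)=O` and the hydroxylamine `C[N:4](C)[OH:6]`. Read the labels with me. N4 carries two methyl groups and O6, with a formal plus charge on N4 and a formal minus charge on O6. C2 is bonded to N4 and to C8. C8 holds H8, a methyl group and the amide nitrogen. Which bonds have to change? H8-O6 forms, H8-C8 breaks, C2-N4 breaks, and C8-C2 rises to a double bond.

What can you make of that with only the drawing in hand? The forecaster pictured O6 taking H8 from C8 during the loss of C2-N4, all in one concerted step through a cyclic arrangement with no intermediate. And the height of the barrier? The forecaster argued that the amide nitrogen on C8 would push its lone pair toward the forming double bond. That donation, it argued, should weaken the bond from C8 to H8 and should support the partial positive character it mistakenly took to be building at C8; in this kind of elimination, the carbon that gives up the proton usually gains partial negative character instead. The methyl group on C8 was thought to add a small further stabilization of the forming alkene. The forecaster judged the oxide oxygen to be a strong internal base and the leaving side to be normal for this class. The forecaster reasoned that the constrained cyclic arrangement would keep the barrier from being low. The forecaster concluded that the barrier should fall in the usual range for this class with a slight lowering from the nitrogen on C8.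

What about the distances at the transition state? The forecaster expected H8-O6 to be substantially formed yet short of a normal hydroxyl bond. It reasoned that C2-N4 should be stretched well beyond a normal single bond yet far from separated. The forecaster concluded that bond breaking and bond forming should be complete to about the same degree. It reasoned that the transition state should therefore be central.

Now for the calculation, with its terms set down for you before any energy appears: unless something else is named, an energy here is an electronic energy at B3LYP-D3(BJ)/def2-TZVP on geometries from B3LYP-D3(BJ)/def2-SVP in the gas phase, and a barrier is counted from the minimum at the reactant end of the path. How high is the climb? The calculation gives a barrier in electronic energy above the minimum at the reactant end of the path at B3LYP-D3(BJ)/def2-TZVP//B3LYP-D3(BJ)/def2-SVP in the gas phase that comes to 20.1 kcal/mol. The blind forecast of 27.0 kcal/mol for the barrier in electronic energy above the minimum at the reactant end of the path at B3LYP-D3(BJ)/def2-TZVP//B3LYP-D3(BJ)/def2-SVP in the gas phase came out 6.9 kcal/mol too high. Over the whole step you get a reaction energy in electronic energy between the minima at the two ends of the path at B3LYP-D3(BJ)/def2-TZVP//B3LYP-D3(BJ)/def2-SVP in the gas phase that comes to -7.6 kcal/mol.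

Where does the hydrogen stand at the top? You begin with H8-C8 measuring 1.10 Å at the reactant end of the path, and you reach H8-C8 measuring 1.35 Å at the transition state. Look at the oxygen side from its end point, H8-O6 measuring 0.97 Å at the product end of the path, back to H8-O6 measuring 1.25 Å at the transition state. The forecast of 1.35 Å for H8-O6 came out 0.10 Å too long, which counts as a hit. The carbon-nitrogen bond starts as C2-N4 measuring 1.53 Å at the reactant end of the path and reaches C2-N4 measuring 2.03 Å at the transition state. For that carbon-nitrogen distance, the forecast of 2.05 Å for C2-N4 came out 0.02 Å too long, which counts as a hit.

Bond orders and charges come next: the bond orders are of Wiberg's kind, in the IAO basis and the charges are IAO charges, at B3LYP-D3(BJ)/def2-SVP. Take the oxygen: you begin with a charge of -0.71 e on O6 at the reactant end of the path and reach a charge of -0.49 e on O6 at the transition state. On the nitrogen, the same two points give a charge of 0.28 e on N4 at the reactant end of the path and a charge of 0.13 e on N4 at the transition state.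

And the bonds themselves? The three that form or break stand at a bond order of 0.43 for H8-O6, a bond order of 0.44 for H8-C8 and a bond order of 0.44 for C2-N4. The carbon-carbon bond carries a bond order of 1.32 for C8-C2. How far along its road is each one? H8-O6 has covered 50% of the way to its product bond order; H8-C8 has covered 51% of the way to its product bond order; C2-N4 has covered 52% of the way to its product bond order. On average the three forming and breaking bonds stand at 51% of their change in bond order. At the transition state, H8-O6, H8-C8 and C2-N4 are about equally far along. The blind forecast that the transition state would be central holds: the saddle point is central.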